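How far does the one bond that breaks in this step have to stretch before the molecule is over the top? Here is the step, and keep your eye on the labels: `C[C@H:6]1[S:2][CH:8]=[C:5]1Cl>>C/[CH:6]=[C:5](\Cl)[CH:8]=[S:2]`. The step drawn here, read from left to right, is a four-electron ring opening of a 2H-thiete.

What do you see on the left? A four-membered ring, made of one sulfur and three carbons. S2 is bonded to C6 and to C8. C8 carries a hydrogen and is double-bonded to C5. C5 carries the chlorine and is joined to C6. C6 carries the methyl group and a hydrogen. So the chlorine stands on a carbon of the ring double bond, and the methyl group stands on the saturated carbon next to sulfur.

What has to change to reach the open chain on the right? S2-C6 breaks, and no new bond appears between atoms that were apart. The bonds that remain are redrawn: S2-C8 rises to a double bond, C5-C6 rises to a double bond, and C8-C5 drops to a single bond. That leaves two open questions. How far have these redrawn bonds moved at the saddle point, and what happens to the charge on the two ends of the breaking bond?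

Start with the stretch. The calculation takes the breaking bond from S2-C6 at 1.89 Å at the reactant end of the path to S2-C6 at 2.49 Å at the transition state. For what comes next, the bond orders are of Wiberg's kind, in the IAO basis and the charges are IAO charges, at B3LYP-D3(BJ)/def2-SVP. How far has the breaking bond come? S2-C6 has made 48% of its change in bond order at the transition state, with an S2-C6 bond order of 0.56. And the bonds around it? The ring shows an S2-C8 bond order of 1.37 and a C5-C6 bond order of 1.27, beside a C8-C5 bond order of 1.54.

Now the two ends of the breaking bond. The sulfur end runs from S2 with a charge of 0.10 e at the reactant end of the path to S2 with a charge of -0.05 e at the transition state. The carbon end runs from C6 with a charge of -0.13 e at the reactant end of the path to C6 with a charge of -0.02 e at the transition state.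

Where between reactant and product does this structure lie? The saddle point is central. Is there any resting point along the way? The path runs in one stage.

Now the energy: how high is the climb? The level is ωB97M-V/def2-TZVP//B3LYP-D3(BJ)/def2-SVP in the gas phase, the energies are given in free energy (harmonic, 1 M) and a barrier is counted from the minimum at the reactant end of the path, unless something else is named. In the calculation, the barrier in free energy (harmonic, 1 M) above the minimum at the reactant end of the path in the gas phase, always with the saddle point and the minima on both sides as optimised at B3LYP-D3(BJ)/def2-SVP, comes to 20.2 kcal/mol at B3LYP-D3(BJ)/def2-SVP, 25.5 kcal/mol at M06-2X/6-311+G(d,p), 26.5 kcal/mol at M06-2X/def2-TZVP, 25.4 kcal/mol at ωB97X-D/6-311+G(d,p) and 26.4 kcal/mol at ωB97M-V/def2-TZVP. And where does the step end, once the open chain has formed? The calculation places it at a reaction energy that comes to -2.8 kcal/mol between the minima at the two ends of the path, in free energy (harmonic, 1 M) at ωB97M-V/def2-TZVP//B3LYP-D3(BJ)/def2-SVP in the gas phase.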